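`Br/[CH:9]=[CH:3]/[CH:5]=[CH2:1].C[C:4]1=[CH:2]CCC1=O`

Notes to self on what "the barrier" means for this cycloaddition. Bonds to make: C1-C4 forms and C9-C2 forms. Alongside, C1-C5, C3-C9 and C4-C2 each drop to a single bond, and C5-C3 rises to a double bond. The diene is `[CH2:1]=[CH:5]/[CH:3]=[CH:9]/Br`, bromine on C9; the partner is `C[C:4]1=[CH:2]CCC1=O`, a five-membered ring ketone with a methyl group on C4. The product `C[C@:4]12[CH2:1][CH:5]=[CH:3][C@H:9](Br)[C@H:2]1CCC2=O` carries a new six-membered ring joined to the old ring along C4-C2. At the transition state the reacting atoms form a ring of six, and the approach is exo.

Open questions for the same saddle point. How high is the climb in each kind of energy? From which zero is it counted, and how far apart do the zeros lie?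

Convention for these notes: what follows is electronic energy at ωB97M-V/def2-TZVP on geometries from B3LYP-D3(BJ)/def2-SVP in the gas phase wherever nothing else is named, with each barrier counted from the separated molecules. In that convention the calculation gives a barrier in electronic energy above the separated molecules at ωB97M-V/def2-TZVP//B3LYP-D3(BJ)/def2-SVP in the gas phase that comes to 21.8 kcal/mol.

Now the ladder of energy kinds. With vibrations at their zero point included, the result is a barrier in electronic energy with zero-point energy above the separated molecules at ωB97M-V/def2-TZVP//B3LYP-D3(BJ)/def2-SVP in the gas phase that comes to 23.8 kcal/mol. Next rung: going from electronic energy to enthalpy at B3LYP-D3(BJ)/def2-SVP in the gas phase moves the barrier, counted from the separated molecules, by 1.0 kcal/mol, which counts as about the same. The computed enthalpy figure is a barrier in enthalpy above the separated molecules at ωB97M-V/def2-TZVP//B3LYP-D3(BJ)/def2-SVP in the gas phase that comes to 22.8 kcal/mol. The step to free energy leads to a barrier in free energy (harmonic, 1 atm) above the separated molecules at ωB97M-V/def2-TZVP//B3LYP-D3(BJ)/def2-SVP in the gas phase that comes to 38.0 kcal/mol.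

Reminder on the Grimme treatment: every vibration gets an entropy interpolated between harmonic oscillator and free rotor, leaning toward the rotor the softer the vibration is, while zero-point energy and enthalpy stay harmonic. With it I get a barrier in free energy (low modes after Grimme, 1 atm) above the separated molecules at ωB97M-V/def2-TZVP//B3LYP-D3(BJ)/def2-SVP in the gas phase that comes to 38.3 kcal/mol. Changing the standard state as well yields a barrier in free energy (low modes after Grimme, 1 M) above the separated molecules at ωB97M-V/def2-TZVP//B3LYP-D3(BJ)/def2-SVP in the gas phase that comes to 36.4 kcal/mol.

Now the other starting point of the count. Seen from it, the saddle point has a barrier in electronic energy above the complex of the two partners at ωB97M-V/def2-TZVP//B3LYP-D3(BJ)/def2-SVP in the gas phase that comes to 26.2 kcal/mol. In free energy the same zero gives a barrier in free energy (harmonic, 1 atm) above the complex of the two partners at ωB97M-V/def2-TZVP//B3LYP-D3(BJ)/def2-SVP in the gas phase that comes to 30.6 kcal/mol. How far apart are the two zeros at the level of the geometries? There, counted from the complex of the two partners the barrier in electronic energy at B3LYP-D3(BJ)/def2-SVP in the gas phase is 6.6 kcal/mol higher than counted from the separated molecules. One caution: in a basis of this size each partner borrows the other's basis functions once the two are close, which lowers the complex and the transition state by a few kcal/mol against the separated molecules (basis-set superposition).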